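How high is the barrier for turning this amide about its central bond? Start with the drawing: `[C:4]([N:1]([CH2:3]c1cc2c(ccc(C)c2)[nH]c1=O)[CH2:7][C@@H]1OCCC1)(=[O:6])[c:5]1ccc(c[cH:2]1)Cl`. No bond forms or breaks: this is a turn around the carbon-nitrogen bond of a tertiary amide. C4 is the carbonyl carbon, carrying O6 and also C5 of a benzene ring with a chlorine on it. N1 holds two methylene arms: C3 leads to a fused bicyclic lactam ring system with a methyl group, and C7 leads to a saturated five-membered ring holding one oxygen. These four neighbours, O6 and C5 on the carbon end, C3 and C7 on the nitrogen end, are the atoms to track through the turn. Start and end share one drawing, and only the arrangement about C4-N1 tells them apart. The origin of both energies and geometries is OrbMol v2, which is a neural network potential. The drawing leaves some things open. Which arm sits beside O6 at each end? What happens to the shape at N1 on top? Does the benzene ring stay put on C4 while all this goes on?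

C7 and C3 trade places: C7 is on the side of O6 in the first minimum, C3 in the second minimum. The dihedral angle O6-C4-N1-C7 goes from about -5° in the first minimum to -73° in the transition state and to about 160° in the second minimum. The torsion O6-C4-N1-C3 reads 57° in the transition structure, against about 165° in the first minimum and about -10° in the second minimum. At the saddle point both groups on N1 lean toward O6, one on each face of the carbonyl plane. C4-N1 passes from 1.37 Å in the first minimum to 1.44 Å at the saddle and to 1.37 Å in the second minimum. The sum of the three bond angles at N1 reads about 340° in the transition structure, against 359° in the first minimum and 359° in the second minimum. At the transition state C4-O6 stands at 1.21 Å; it is 1.22 Å in the first minimum and 1.22 Å in the second minimum. A turn about C4-C5 comes with the motion: the twist about C4-C5 (zero when flat) moves from about 50° through about 5° at the saddle to about 60°. C4-C5 runs from 1.50 Å through 1.49 Å at the transition state to 1.50 Å. The potential was trained to match ωB97M-V in def2-TZVPD.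

Now for the energies. The measure is gas-phase electronic energy, from the starting form. The turn needs a climb of 15.0 kcal/mol to the saddle point. The barrier rests on a single initial conformer. My notes also list 13.3 kcal/mol for the reverse step. The second minimum sits 1.7 kcal/mol above the first. Only one of the two paths over the top was calculated.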